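`C=[C-:9][C@H](C=O)[C:6]#[NH+]`

Three atoms make up the ring in which this step happens: C9, C6 and the carbon between them, the one that also carries the aldehyde group. The reactant is `C=[C-:9][C@H](C=O)[C:6]#[NH+]`. In it C9 is drawn with a negative formal charge and holds a double bond to a terminal methylene group. C6 is the carbon of a protonated nitrile, triply bonded to a nitrogen that is drawn with the positive charge. Both carbons hang on the same central carbon, so any bond between them closes a three-membered ring. The product is `[H]/N=[C:6]1\C(C=O)[C:9]1=C`: a cyclopropane ring bearing an exocyclic methylene group on C9, an exocyclic imine on C6 and the aldehyde group on the third carbon. Among the labelled atoms the list of changes is a single entry: C6-C9 forms.

A drawing tells that much and stops there. What has to be known next? Where along the way does the energy reach its top, and how close are C6 and C9 at that place? How high is that top? And what do the ring bond and the energy look like once the crest lies behind?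

With only one bond on the list, the question of sequence is small, yet it deserves its answer: along the path the bonds change in one stage.

Before any figure is quoted, the conventions need stating. On the measure of bonding, the bond orders are of Wiberg's kind, in the IAO basis. On the energies, what follows is electronic energy at B3LYP-D3(BJ)/def2-SVP in the gas phase wherever nothing else is named, with each barrier counted from the minimum at the reactant end of the path.

Now the position of the saddle point. Here the transition state lies at 41% of the stretch of the path in which the bonds change. What counts at that place is the gap between the two carbons and how much bonding already spans it. The computed path shows that at 41% of the stretch of the path in which the bonds change the electronic energy at B3LYP-D3(BJ)/def2-SVP in the gas phase is 9.3 kcal/mol above the minimum at the reactant end of the path, with C6-C9 at 1.90 Å (bond order 0.66). A sceptic wants a verdict on position from the bond itself, and judged by how far the bond changes have come, the transition state is early.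

How high is the crest, and does the height depend on the method used to evaluate it? On the path's own geometries the closure of the ring has a 9.3 kcal/mol barrier in electronic energy above the minimum at the reactant end of the path at B3LYP-D3(BJ)/def2-SVP in the gas phase. A single-point evaluation on the same geometries yields a 5.4 kcal/mol barrier in electronic energy above the minimum at the reactant end of the path at ωB97M-V/def2-TZVP//B3LYP-D3(BJ)/def2-SVP in the gas phase.

One more marker helps to place the bond change against the crest: C6-C9 is half changed at 57% of the stretch of the path in which the bonds change.

What remains is the far side of the saddle point. The thing to watch there is again the distance between C6 and C9, set beside its bond order, and the energy relative to the starting minimum. In the calculation, at 77% of the stretch of the path in which the bonds change the electronic energy at B3LYP-D3(BJ)/def2-SVP in the gas phase is 13.5 kcal/mol below the minimum at the reactant end of the path, with C6-C9 at 1.50 Å (bond order 0.94).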